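For the step `C[C:3]1=[CH:4][CH2:7][C:11](c2ncco2)=[CH:1][CH2:10]1>>C[c:3]1[cH:4][cH:7][c:11](-c2ncco2)[cH:1][cH:10]1.[H][H]`, which bonds change, where does the transition state lie, and how high is the barrier?

The reacting carbons are C7, which carries H7, and C10, which carries H10. Neither bears a substituent of its own. C7 lies between C4 and C11, and C11 carries the oxazole ring. C10 lies between C1 and C3, and C3 carries the methyl group. Both substituted carbons belong to the double bonds as drawn, C3 to C3-C4 and C11 to C11-C1. The bonds H7-C7 and C10-H10 break, and H7-H10 forms.

The step drawn here, read from left to right, is a loss of dihydrogen from a cyclohexa-1,4-diene to an arene.

From the structures alone the forecaster reasoned that neither group could give strong stabilisation to the transition state. It expected them to change the barrier only a little. The forecaster reasoned that the electronic difference between C7 and C10 should be small, so that the bonds to H7 and H10 should break at the same rate. It expected neither bond to lead. The forecaster reasoned that the barrier should come from two carbon-hydrogen bonds that would have to stretch before the new bond gave much back, and mistook them for strong ones, though both are doubly allylic and so weak for carbon-hydrogen bonds. It expected both of those bonds to be stretched at the transition state, with the two hydrogens already close. The forecaster concluded that the transition state should be central. A single smooth stage with no intermediate was what the forecaster expected for the path.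

Now the path itself. For what comes, unless something else is named, an energy here is an electronic energy at B3LYP-D3(BJ)/def2-SVP in the gas phase, and a barrier is counted from the minimum at the reactant end of the path. Bond orders are Wiberg bond orders in the IAO basis.

Where does the transition state lie? The transition state lies at 35% of the stretch of the path in which the bonds change. The atoms to look at there are H7, H10, C7 and C10: 35% into the stretch of the path in which the bonds change, the electronic energy at B3LYP-D3(BJ)/def2-SVP in the gas phase stands at 47.2 kcal/mol above the minimum at the reactant end of the path; H7-H10 is 1.03 Å long (bond order 0.43), H7-C7 is 1.50 Å long (0.46), C10-H10 is 1.51 Å long (0.45).

How high is the barrier? The climb comes out as a barrier in electronic energy above the minimum at the reactant end of the path at ωB97M-V/def2-TZVP//B3LYP-D3(BJ)/def2-SVP in the gas phase that comes to 51.0 kcal/mol. Along the path itself the calculation shows a barrier in electronic energy above the minimum at the reactant end of the path at B3LYP-D3(BJ)/def2-SVP in the gas phase that comes to 47.2 kcal/mol. The blind forecast of 43.0 kcal/mol for the barrier in electronic energy above the minimum at the reactant end of the path at B3LYP-D3(BJ)/def2-SVP in the gas phase came out 4.2 kcal/mol too low. On where the saddle point stands: the blind forecast that the transition state would be central holds: the three forming and breaking bonds have made 48% of their change in bond order at the transition state, on average: by that measure (under 40% early, over 60% late) it is central; where it lies on the way, in per cent of the stretch, is another measure.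

How do the two bonds to carbon, C10-H10 and H7-C7, change along the path? Along the path C10-H10 and H7-C7 change together. As to the sequence of the bonds, the blind forecast that the two bonds would change together along the path is left without a verdict here.

The bond to look at next is H7-H10, alongside H7-C7 and C10-H10: 74% into the stretch of the path in which the bonds change, the electronic energy at B3LYP-D3(BJ)/def2-SVP in the gas phase stands at 33.1 kcal/mol above the minimum at the reactant end of the path; H7-H10 is 0.78 Å long (bond order 0.86), H7-C7 is 1.90 Å long (0.10), C10-H10 is 1.91 Å long (0.10).

At 74% of that stretch the path is not yet at its end: the energy there lies 33.7 kcal/mol above the minimum at the product end of the path. The calculation finds a reaction energy in electronic energy between the minima at the two ends of the path at B3LYP-D3(BJ)/def2-SVP in the gas phase that comes to -0.6 kcal/mol.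

And the shape of the path? The blind forecast that the path would run in one stage holds: the path has a single stage.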